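`C[C:7](C#N)=[N+:9]=[N-:3].C1CC[C:6](=[S:2])CC1`

Begin with the ring of five reacting atoms at the saddle point: C7, N9, N3, C6 and S2. Here is the step that holds them, as drawn: `C[C:7](C#N)=[N+:9]=[N-:3].C1CC[C:6](=[S:2])CC1>>C[C@@:7]1(C#N)[N:9]=[N:3][C:6]2(CCCCC2)[S:2]1`. The step drawn here, read from left to right, is a 1,3-dipolar cycloaddition of a diazo compound to a thiocarbonyl group.

Take the left side of the arrow. What is the molecule that brings C7, N9 and N3? It is the diazo compound `C[C:7](C#N)=[N+:9]=[N-:3]`. Its three reacting atoms form a chain: C7 is drawn with a double bond to N9, and N9 with a double bond to N3. The formal charges are plus on N9 and minus on N3. What sits on C7? A methyl group and a cyano group, and C7 carries no hydrogen. N3, at the end of the chain, carries no substituent.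

And the partner? It is `[S:2]=[C:6]1CCCCC1`, a ring of six carbon atoms that bears the thiocarbonyl group. C6 is a ring atom, and S2 is joined to it by a double bond. Two methylene groups stand next to C6, and three further methylene groups complete the ring. C6 carries no hydrogen either.

Which bonds form? There are two: C7-S2 joins the substituted carbon of the diazo compound to the sulfur, and N3-C6 joins the end nitrogen to the carbon of the thiocarbonyl group. What happens to the bonds already there? C7-N9 drops to a single bond, and S2-C6 drops to a single bond. N9-N3 is drawn as a double bond on both sides of the arrow. No bond breaks outright, no atom leaves, and every atom of both molecules ends up in the one product, `C[C@@]1(C#N)N=NC2(CCCCC2)S1`. The formal charges of the diazo compound are gone from this drawing.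

What does the product look like at the reacting atoms? The new ring runs from C7 through N9, N3, C6 and S2 back to C7. The methyl group and the cyano group stay on C7, which now has four different neighbours and is drawn as a stereocentre. C6 is bonded to N3 and S2, keeps its two methylene neighbours, and belongs to both rings.

Counted from the complex of the two partners, the energies are electronic, at B3LYP-D3(BJ)/def2-SVP in the gas phase; how far a bond has come is measured by the share made of its change in Wiberg bond order from end to end of the path. The barrier comes to 10.3 kcal/mol, the reaction energy to -21.1 kcal/mol. At the saddle point C7-S2 measures 2.51 Å (bond order 0.29) and N3-C6 measures 2.17 Å (bond order 0.33). On the mean the two forming bonds have come 32% of their way at the saddle point; the 49 steps of its class computed alike show a median of 31%, eight of ten between 27% and 37%: this step lies inside that span. Halved at the median of their reaction energies, -23.1 kcal/mol, these steps show a median of 28% at the saddle points of the more downhill half and of 36% in the other half: in this class the bonds have come less far at the saddle points of the more downhill steps; this step is of the less downhill half. Taken class by class, 154 classes computed alike: the classes' saddle points lie at a median of 26% in the third with the most downhill median reaction energies (-108.0 kcal/mol to -35.0 kcal/mol), 39% in the middle third, 51% in the third at the uphill end (-10.0 kcal/mol to +38.3 kcal/mol); this step's class, at -23.1 kcal/mol, belongs to the middle third; for related steps textbooks know this direction, the more downhill the earlier the saddle point, as the Hammond postulate. In this step's class the bonds have come within 6 points of the class's median in eight of ten or more of the steps: so much to allow for on a next step of the class; less far the more downhill that next step is. B3LYP-D3(BJ)/def2-SVP puts this step's reaction energy too high: on the same geometries ωB97M-V/def2-TZVP gives -29.8 kcal/mol. At ωB97M-V/def2-TZVP the median reaction energy for this step's class would be about -31 kcal/mol in place of -23.1 kcal/mol.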